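We draw `[H]/N=[CH:3]/[O:10][C:7](C)=O>>C[CH:7]=O.N=[C:3]=[O:10]` as the first reaction and `[H]/N=[CH:5]\[CH2:4][CH:8](N)[O:9]C>>N[CH:8]=[CH2:4].[H]/N=[CH:5]\[O:9]C` as the second reaction, side by side on one board. How close together stand the barrier of the acetyl compound that comes apart into acetaldehyde and isocyanic acid and the barrier of the amino methoxy imine that comes apart into vinylamine and methyl formimidate?

Let us walk through the first reaction atom by atom. At one end stands an imine group: a nitrogen with its own hydrogen, doubly bonded to C3. C3 also carries H3 and is singly bonded to O10. O10 is bonded in turn to C7, the carbonyl carbon of an acetyl group, and C7 holds a methyl group and a doubly bonded oxygen. O10 is the bridge between the two halves of the molecule.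

Now we mark what changes. C3-H3 breaks and C7-H3 forms: H3 leaves C3 and arrives on C7. C7-O10 breaks as well, and the two halves come apart there. O10-C3 rises to a double bond. The atoms C3, H3, C7 and O10 form a ring of four atoms at the transition state. We can do the bookkeeping carbon by carbon. C7 starts with its methyl group, its carbonyl oxygen and O10, and it ends with its methyl group, its carbonyl oxygen and the former H3: that is the aldehyde carbon of acetaldehyde. C3 starts with the nitrogen, H3 and O10, and it ends with the nitrogen and O10 alone, joined to each by a double bond: that is the central carbon of isocyanic acid. The hydrogens of this drawing sit on the nitrogen, on C3 and on the methyl group.

The second reaction starts from an open chain of three carbons. C5 is the imine carbon, doubly bonded to a nitrogen with its own hydrogen, and it carries a hydrogen too. C4 is a methylene group that joins C5 to C8. C8 carries an amino group, a hydrogen and O9, and O9 bears a methyl group.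

Here we mark a different set of changes. C5-O9 forms, C4-C5 breaks and C8-O9 breaks, while C8-C4 rises to a double bond. O9 with its methyl group travels from C8 to C5, and the chain comes apart between C4 and C5. The atoms C4, C5, C8 and O9 form a ring of four atoms at the transition state. At the end, C8 and C4 make up vinylamine, with the amino group on C8 and a methylene end at C4. C5 keeps its imine nitrogen and now holds O9, which gives methyl formimidate. The hydrogens of this drawing sit on the imine nitrogen, on C5, C4 and C8, on the amino group and on the methyl group.

Both drawings hold an imine group with a hydrogen on its nitrogen, and both have an oxygen among the reacting atoms. In both, two bonds break, one forms, and one rises to a double bond. The drawings part ways in their groups: the first reaction carries a carbonyl group, the second an amino group and a methoxy group. What travels also differs, a hydrogen in the first reaction and an oxygen with its methyl group in the second. The imine group of the first reaction ends inside a chain of two double bonds, and that of the second ends as an imine still. Laying the two drawings next to each other, we see that in the first reaction a hydrogen is among the atoms whose bonds form or break, in the second reaction none is; both start from one molecule and end as more than one; the two are paired because their electronic barriers lie within 5.0 kcal/mol, their heavy atoms within three, they share no molecule and are not of one class.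

Each barrier is counted from the minimum at the reactant end of the path; all stand at ωB97M-V/def2-TZVP on geometries from B3LYP-D3(BJ)/def2-SVP in the gas phase. Temperature 298.15 K; zero-point and thermal terms from a frequency calculation at B3LYP-D3(BJ)/def2-SVP.

From electronic energy to free energy, the first reaction's barrier in kcal/mol reads 65.1 (electronic energy), 61.2 (zero-point energy added), 61.0 (enthalpy), 61.8 (free energy, harmonic, 1 atm), 61.5 (free energy, low modes after Grimme, 1 M). For the second reaction, in kcal/mol: 64.6 in electronic energy, 62.0 with zero-point energy, 61.9 as an enthalpy, 62.7 as a free energy (harmonic, 1 atm), 62.4 as a free energy (low modes after Grimme, 1 M).

Moving the standard state from 1 atm to 1 M leaves both free-energy barriers as they are: in each reaction one species goes in and one saddle point comes out. What is left of the last step once the standard state is set aside, -0.3 in the first reaction and -0.3 kcal/mol in the second, is the low modes' treatment after Grimme.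

In electronic energy and in free energy (low modes after Grimme, 1 M) alike the two barriers lie within 1.0 kcal/mol of each other. Step by step, the first reaction's barrier less the second's changes by -1.3 with zero-point energy, by -0.1 on the way to enthalpy, by 0.0 on the way to free energy and by 0.0 kcal/mol in the last step: together -1.4 kcal/mol, from +0.5 kcal/mol in electronic energy to -0.9 kcal/mol in free energy (low modes after Grimme, 1 M); a plus raises the first reaction's barrier against the second's. The largest of the four parts is that of zero-point energy; that step leads in 81 of every 100 pairs of this kind (a hydrogen at the changing bonds in one reaction alone; both from one molecule to more than one) chosen as this one is, computed alike, in which one step leads at all. With zero-point energy the first reaction's barrier changes by -3.9 and the second reaction's by -2.6 kcal/mol: the lower step is the first reaction's.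

Back in the drawing of the acetyl compound, C3-H3 is the breaking bond at the imine carbon, the carbon that also holds O10 and the doubly bonded nitrogen. The drawings show five bonds to hydrogen at the start of the first reaction and ten at the start of the second. Above 2,500 cm-1 the first reaction has five modes in the reactant and four at the saddle point, the second ten and ten; in both the first count equals the number of bonds to hydrogen atoms; C3-H3, the one bond to hydrogen that breaks in the first reaction, stands beside one such mode that is missing at its saddle point; the second reaction has no bond to hydrogen that breaks and keeps every such mode. The modes above 2,500 cm-1 move the first reaction's barrier by -4.3 and the second's by +0.5 kcal/mol: the first reaction's part is the lower; all other modes together move the first's by +0.4 and the second's by -3.1 kcal/mol. As in 82 of 100 pairs of this kind, the reaction with a hydrogen among the atoms whose bonds form or break has the lower zero-point step; this share is counted over all pairs of the kind, and asks only which zero-point step is the lower. The modes above 2,500 cm-1 are the stretches of the bonds to hydrogen; in the first reaction the hydrogen whose bond breaks has no such stretch at the saddle point, and that stretch's zero-point energy comes off the barrier; of the gap of 4.8 kcal/mol that the modes above 2,500 cm-1 put between the two zero-point steps, all other modes together close 3.5 kcal/mol again.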